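`COc1ccc(/[N:9]=[CH:2]/[C:4](C)=[N+:7]=[N-:3])cc1`

When only the group on N9 changes, how far does the barrier of this ring closure move, and what else moves along with it?

Five members, one reaction. The 4-methoxyphenyl member is the one to keep in front of me: `COc1ccc(/[N:9]=[CH:2]/[C:4](C)=[N+:7]=[N-:3])cc1>>COc1ccc(-[n:9]2[cH:2][c:4](C)[n:7][n:3]2)cc1`. Every reactant is an open chain that runs N9, C2, C4, N7, N3, with a hydrogen on C2 and a methyl group on C4. N7 carries the formal plus charge of the diazo end and N3 the formal minus charge. The two ends of the chain meet: N9-N3 forms, and that is the one new bond. N9-C2 and C4-N7 drop to single bonds and C2-C4 rises to a double bond. No bond breaks as drawn, and nothing leaves: reactant and product are isomers. In the product, N9 has three neighbours, namely C2, N3 and the varied group, while C2 keeps its hydrogen and C4 its methyl group. The drawn product of every member is a five-membered ring of three nitrogens and two carbons, a triazole. Apart from the nitro group of the 4-nitrophenyl member, the drawn product carries no formal charges.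

Now what differs. The varied group sits directly on N9, an atom of the new bond. Three members carry a six-membered carbon ring there: 4-methoxyphenyl, 4-nitrophenyl and 4-methylphenyl. In each of them the distinguishing group stands on the ring carbon opposite the one bonded to N9, four bonds away from N9: a methoxy group, a nitro group, a methyl group. The 4-pyridyl member also has a six-membered ring on N9, and there the opposite position is itself a ring nitrogen, again four bonds from N9. The tert-butyl member is drawn differently, `C[C:4](/[CH:2]=[N:9]/C(C)(C)C)=[N+:7]=[N-:3]`: N9 is bonded to a saturated carbon that carries three methyl groups, and the group has no ring. That gives two groups as drawn: four members with a ring carbon on N9, one with a saturated carbon there.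

Open questions for the calculation. Do the four ring-bearing members sit close together in barrier? Where does the tert-butyl member land? Does the reaction energy change from member to member along with the barrier? How far has the new bond come at the transition state?

Energies now. What follows is electronic energy at ωB97M-V/def2-TZVP on geometries from B3LYP-D3(BJ)/def2-SVP in the gas phase wherever nothing else is named, with each barrier counted from the minimum at the reactant end of the path. Start with two of the ring-bearing members: the barrier in electronic energy above the minimum at the reactant end of the path at ωB97M-V/def2-TZVP//B3LYP-D3(BJ)/def2-SVP in the gas phase for the 4-methoxyphenyl member, 8.8 kcal/mol, and that for the 4-nitrophenyl member, 9.3 kcal/mol, are about the same. The next pair sets the saturated carbon against the ring nitrogen: the barrier in electronic energy above the minimum at the reactant end of the path at ωB97M-V/def2-TZVP//B3LYP-D3(BJ)/def2-SVP in the gas phase for the tert-butyl member, 8.0 kcal/mol, is lower than that for the 4-pyridyl member, 9.1 kcal/mol. The 4-methylphenyl reactant faces an 8.8 kcal/mol barrier in electronic energy above the minimum at the reactant end of the path at ωB97M-V/def2-TZVP//B3LYP-D3(BJ)/def2-SVP in the gas phase for the 4-methylphenyl member. Across the five, the calculation has a range of 1.3 kcal/mol between the lowest and the highest value of the barrier in electronic energy above the minimum at the reactant end of the path at ωB97M-V/def2-TZVP//B3LYP-D3(BJ)/def2-SVP in the gas phase in the series.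

Does the reaction energy go along with the barrier? Every member ends in a triazole, and the products differ only in the group on N9. In rising order of the reaction energy in electronic energy between the minima at the two ends of the path at ωB97M-V/def2-TZVP//B3LYP-D3(BJ)/def2-SVP in the gas phase: the tert-butyl member, -31.1 kcal/mol; the 4-methoxyphenyl member, -27.0 kcal/mol, and the 4-methylphenyl member, -26.7 kcal/mol, about the same; the 4-pyridyl member, -24.6 kcal/mol, and the 4-nitrophenyl member, -23.7 kcal/mol, about the same.

Then the geometry. N9 and N3 begin as the two ends of the chain and have to come within bonding range. How close are they at the saddle point? The optimised structures have an N9-N3 distance of 2.30 Å at the transition state of the 4-methoxyphenyl member and an N9-N3 distance of 2.27 Å at the transition state of the 4-nitrophenyl member. For the remaining three, the saddle points show an N9-N3 distance of 2.33 Å at the transition state of the tert-butyl member, an N9-N3 distance of 2.28 Å at the transition state of the 4-pyridyl member and an N9-N3 distance of 2.31 Å at the transition state of the 4-methylphenyl member.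

A distance is one measure and a bond order is another, and I want to keep the two apart in these notes. How far has N9-N3 come in each member? Bond orders are Wiberg bond orders in the IAO basis, at B3LYP-D3(BJ)/def2-SVP. N9-N3 stands at 19% of its change in bond order at the transition state of the 4-methoxyphenyl member, and N9-N3 stands at 20% of its change in bond order at the transition state of the 4-nitrophenyl member. Then come the other three: N9-N3 stands at 18% of its change in bond order at the transition state of the tert-butyl member; N9-N3 stands at 20% of its change in bond order at the transition state of the 4-pyridyl member; N9-N3 stands at 19% of its change in bond order at the transition state of the 4-methylphenyl member. Placing the saddle point along the path, the transition state is early in all five members.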